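`[N-:2]=[N+:5]=[O:1].C[C:9](C)=[CH:7]Oc1ccccc1`

One group is all that we change on the board: the substituent on C7 is a phenoxy group in one reaction and a methoxymethyl group in the other. Let us draw the phenoxy case as a whole, `[N-:2]=[N+:5]=[O:1].C[C:9](C)=[CH:7]Oc1ccccc1>>C[C:9]1(C)[N:2]=[N:5][O:1][C@H:7]1Oc1ccccc1`, and next to it the methoxymethyl partner, `COC[CH:7]=[C:9](C)C`, which meets the same `[N-]=[N+]=O`. In both partners C9 carries two methyl groups and C7 carries one hydrogen. In the phenoxy member an oxygen sits directly on C7; in the methoxymethyl member a carbon sits there, with its oxygen on the next atom along.

Now we read the bonds off the drawing. Two bonds form, O1-C7 and N2-C9, and a ring of five atoms closes through O1, N5, N2, C9 and C7. As drawn, C7-C9 drops to a single bond, and O1-N5 drops to a single bond as well. The group we swapped therefore stands on an atom that gains a bond, directly at one end of the new O1-C7 bond.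

What does this one swap do to the barrier? And where at the transition state do the two members part ways: at C7, at C9, at O1?

We need our conventions for the energies: here the level is ωB97M-V/def2-TZVP//B3LYP-D3(BJ)/def2-SVP in the gas phase, energies are told in electronic energy and a barrier is measured from the separated molecules, save where something else is named. In the calculation, going from the methoxymethyl member to the phenoxy member lowers the barrier in electronic energy above the separated molecules at ωB97M-V/def2-TZVP//B3LYP-D3(BJ)/def2-SVP in the gas phase by 1.4 kcal/mol, from 29.3 kcal/mol to 27.9 kcal/mol. Beside that stands a second pair of barriers: the barrier in electronic energy above the separated molecules at B3LYP-D3(BJ)/def2-SVP in the gas phase for the methoxymethyl member, 23.5 kcal/mol, is higher than that for the phenoxy member, 21.7 kcal/mol.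

Now we turn to the transition states, and we fix the meaning of our terms: bond orders are Wiberg bond orders in the IAO basis and charges are IAO charges, at B3LYP-D3(BJ)/def2-SVP. How far along the path do the two transition states stand? Here the calculation is plain: the transition state is early in both members.

We begin at the atom that carries the change. What charge does C7 hold in each member? The charge on C7 at the transition state of the methoxymethyl member, -0.09 e, is more negative than that at the transition state of the phenoxy member, 0.11 e. The second new bond, N2-C9, ends on the neighbouring carbon, and we ask the same of that atom. The charge on C9 at the transition state of the phenoxy member, 0.03 e, is more negative than that at the transition state of the methoxymethyl member, 0.06 e.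

Next we ask how far the new bonds have come on average, and what N2 carries. The two members are about the same in the mean share of their change in bond order that the two forming bonds have made and the charge on N2, all at the transition state. How evenly do the two new bonds change? The synchronicity at the transition state of the phenoxy member, 0.75, is smaller than that at the transition state of the methoxymethyl member, 0.89. And within the phenoxy member, which of them has come further? N2-C9 is further along than O1-C7 at the transition state of the phenoxy member.

At the end of the path stand the two ring products, `CC1(C)N=NO[C@H]1Oc1ccccc1` and `COC[C@@H]1ON=NC1(C)C`, and for these the reaction energy in electronic energy between the separate, relaxed molecules of the two sides at ωB97M-V/def2-TZVP//B3LYP-D3(BJ)/def2-SVP in the gas phase for the methoxymethyl member, -15.4 kcal/mol, is higher than that for the phenoxy member, -18.0 kcal/mol.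

That leaves O1, the atom bonding to C7. What charge does O1 carry in each member? The charge on O1 at the transition state of the phenoxy member, -0.35 e, is more negative than that at the transition state of the methoxymethyl member, -0.30 e. Does the charge on O1 go along with the barrier in this pair?

In this pair the lower barrier in electronic energy above the separated molecules at ωB97M-V/def2-TZVP//B3LYP-D3(BJ)/def2-SVP in the gas phase goes with the more negative charge on O1 at the transition state.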